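A: The forecaster pictured a five-carbon cation closing its two ends into a new sigma bond.

B: Which atoms are those ends, as drawn?

A: The reactant is `[OH+]=C([CH:9]=[CH2:2])/[CH:1]=[CH:8]/C1CC1`, with the positive charge drawn on the protonated oxygen. C2 is a terminal methylene joined to C9. C8 carries the cyclopropyl group and is joined to C1. Both C9 and C1 are attached to the carbon that bears the oxygen, so C2 and C8 are the two ends of the chain.

B: And what has been made at the far side of the step?

A: The product is `OC1=[CH:1][C@@H:8](C2CC2)[CH2:2][CH+:9]1`, a five-membered carbon ring with a hydroxyl group and a cyclopropyl substituent. C2-C8 is the new bond, and C2-C9 drops to a single bond. C1-C8 also drops to a single bond, as does the carbon-oxygen bond. The double bond is drawn between C1 and the carbon bearing the hydroxyl group, and the cation is drawn on C9.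

B: What did the forecaster think would decide the height of the climb?

A: The forecaster reasoned that the cyclopropyl group on C8 would stabilise the positive charge in the open cation. It expected that help to be given up once C8 became saturated, and that loss should raise the barrier. The forecaster argued that the protonated oxygen would keep the charge mobile and make the closure feasible. The forecaster assumed that the lowest reactant minimum would be an extended form, and some of the barrier should go into bringing C2 and C8 together. From all this it guessed a figure for the barrier.

B: What did it picture for the new bond at the saddle point?

A: The forecaster expected the two ends to be still apart there, with the sigma bond only beginning to form. It guessed a length for C2-C8 accordingly.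

B: And where on the path should that saddle point lie?

A: The forecaster reasoned that the product would keep an allylic cation and would lie only mildly downhill. It expected a central transition state, midway between reactant and product.

B: Now the calculation. What is the shape of the path?

A: The path runs in one stage.

B: What about the new bond?

A: The optimised saddle point has a C2-C8 distance of 1.97 Å at the transition state. The forecast of 2.15 Å for C2-C8 was 0.18 Å too long. Next comes a C2-C8 distance of 1.54 Å at the product end of the path.

B: How far have three of the changing bonds come?

A: By bond order is meant the Wiberg bond order in the IAO basis, by charge the IAO charge, at B3LYP-D3(BJ)/def2-SVP. The calculation has C2-C8 with a bond order of 0.51 at the transition state, C2-C9 with a bond order of 1.41 and C1-C8 with a bond order of 1.26. C2-C8 stands at 50% of its change in bond order. The blind forecast that the transition state would be central holds: the saddle point is central.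

B: What do the two ends carry in charge?

A: For the methylene end there is -0.18 e on C2 at the reactant end of the path and -0.22 e on C2 at the transition state. For the end with the cyclopropyl group there is 0.02 e on C8 at the reactant end of the path and -0.03 e on C8 at the transition state.

B: Then the energies. What does the step as a whole come to?

A: Unless something else is named, an energy here is a free energy (low modes after Grimme, 1 atm) at ωB97M-V/def2-TZVP on geometries from B3LYP-D3(BJ)/def2-SVP in the gas phase, and a barrier is counted from the reactant at its lowest located minimum. The step carries a 10.9 kcal/mol reaction energy in free energy (low modes after Grimme, 1 atm) between the separate, relaxed molecules of the two sides at ωB97M-V/def2-TZVP//B3LYP-D3(BJ)/def2-SVP in the gas phase. At this level the step is uphill, so the guess that the product would lie mildly downhill does not hold.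

B: What does a continuum do to the climb?

A: Going from the gas phase to the SMD (solvation model based on density) continuum model of acetonitrile at B3LYP-D3(BJ)/def2-SVP, in electronic energy, lowers the barrier, counted from the reactant at its lowest located minimum, by 4.7 kcal/mol. Going from the gas phase to the SMD (solvation model based on density) continuum model of toluene at B3LYP-D3(BJ)/def2-SVP, in electronic energy, lowers the barrier, counted from the reactant at its lowest located minimum, by 2.6 kcal/mol.

B: And the barrier itself?

A: On the geometries optimised at B3LYP-D3(BJ)/def2-SVP, the saddle point's and those of the minima on both sides, the barrier in free energy (low modes after Grimme, 1 atm) above the reactant at its lowest located minimum in the gas phase comes to 27.8 kcal/mol at B3LYP-D3(BJ)/def2-SVP, 25.3 kcal/mol at M06-2X/6-31G(d), 24.3 kcal/mol at ωB97X-D/6-311+G(d,p), 24.8 kcal/mol at ωB97X-D/def2-TZVP and 24.0 kcal/mol at ωB97M-V/def2-TZVP. The blind forecast of 17.0 kcal/mol for the barrier in free energy (low modes after Grimme, 1 atm) above the reactant at its lowest located minimum at ωB97M-V/def2-TZVP//B3LYP-D3(BJ)/def2-SVP in the gas phase was 7.0 kcal/mol too low.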